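Student: What does it take to turn the ring in `C[c:6]1[c:3](N)[cH:8][nH][cH:9]1>>C[C:6]1=[C:3](N)[CH:8]2N[CH:9]12` into its product, and how high is the barrier of that step?

Tutor: One bond has to be made, C8-C9, and three change their order: C3-C8 and C6-C9 drop to single bonds, and C3-C6 rises to a double bond. The steps of one class all share one pattern of changing bonds between the same elements; in this step a carbon-carbon bond forms, an aromatic carbon-carbon bond becomes a double bond, two aromatic carbon-carbon bonds become single bonds and two aromatic carbon-nitrogen bonds become single bonds; the members are steps that start from one molecule, taken from two public data sets and computed anew. In the steps of one class the same bonds change and the same ones share an atom; the members have at most 9 non-hydrogen atoms.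

The reactant is a pyrrole, a five-membered ring of four carbons and one nitrogen that bears a hydrogen. Going round it, the ring runs C6, C3, C8, nitrogen, C9 and back to C6. C6 carries the methyl group and C3 the amino group, while C8 and C9 carry one hydrogen each and are the two carbons bonded to the nitrogen. Drawn with localized bonds, C3-C8 and C6-C9 are the two double bonds of the ring and C3-C6 is the single bond between them. What is new in the product is the shared edge C8-C9: it closes a three-membered ring with the nitrogen and a four-membered ring with C3 and C6, so the molecule is bicyclic. C8 and C9 each bear a hydrogen and the nitrogen, and single bonds tie C8 to C3 and C9 to C6.

The two barriers told here count from the minimum at the reactant end of the path; in this class one molecule passes through the saddle point; all at B3LYP-D3(BJ)/def2-SVP in the gas phase, the geometries and harmonic frequencies too. A barrier with zero-point energy is the electronic barrier plus the change in the energy that vibrations retain at absolute zero. -2.7 kcal/mol: that is the correction of this step, whose barrier is 99.9 kcal/mol in electronic energy and 97.2 kcal/mol with zero-point energy. In the 58 steps counted for this class the median correction is -2.4 kcal/mol, four in five from -2.9 kcal/mol to -1.6 kcal/mol; this step's correction lies inside that range. An estimate for a further step of the class: its electronic barrier with 2.4 kcal/mol taken off, give or take 0.8 kcal/mol; at least four counted steps in five bear that out. What the median correction gives here, 97.5 kcal/mol, misses the computed 97.2 kcal/mol by 0.3 kcal/mol: inside the margin.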